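Let us begin with what the forecaster could see and what it could not. It had the structures, the bonds that change, the level and the medium, and it had no number of the calculation. Here is what stands on our board: `C1CC[S:1]C1.C=CC[CH2:6][Cl:2]>>C=CC[CH2:6][S+:1]1CCCC1.[Cl-:2]`. As drawn, from left to right, this step is a bimolecular alkylation of a sulfide by an alkyl halide to a sulfonium salt. Partner A is `C1CC[S:1]C1`, which bears S1, and partner B is `C=CC[CH2:6][Cl:2]`, which bears Cl2 and C6.

Let us read the drawing together. Partner A is a saturated five-membered ring with one sulfur in it. Partner B is a chain of four carbons with a terminal double bond at one end and a chlorine at the other. A single methylene stands between C6 and the double bond. Both partners are neutral as drawn, and the right-hand side carries a sulfonium cation and a chloride anion. S1-C6 forms and C6-Cl2 breaks.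

Now we follow the forecaster. It reasoned that C6 would behave like the carbon of a plain primary alkyl chloride. The forecaster argued that the double bond would stand too far off to conjugate with C6. The forecaster pictured the sulfur as a neutral, soft and polarizable attacker. It reasoned that the ring would keep its carbons tied back and let the sulfur approach freely. The forecaster judged that a neutral sulfide should react slowly with an alkyl chloride. It reasoned that the medium would ease the separation of charges. It still thought that charge would have to build up on the way to the top. The forecaster guessed a single figure for the barrier along these lines.

For the transition state, forming and breaking should stay in rough balance, in the forecaster's view. The forecaster pictured a nearly planar C6 between a stretched carbon-chlorine bond and a long sulfur-carbon bond. It guessed a length for each of these two bonds and concluded that the transition state would be central.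

Now we turn to the calculation and take the geometry up first. Along the path the bonds change in one stage. On the sulfur side, the optimised structures have an S1-C6 distance of 1.84 Å at the product end of the path and an S1-C6 distance of 2.55 Å at the transition state. The forecast of 2.40 Å for S1-C6 is 0.15 Å shorter than the calculated value and counts as a hit. We move across to the chlorine side, where the computed path has a C6-Cl2 distance of 1.84 Å at the reactant end of the path and a C6-Cl2 distance of 2.39 Å at the transition state. For this second bond, the forecast of 2.30 Å for C6-Cl2 is 0.09 Å shorter than the calculated value and counts as a hit. Across the three reacting atoms we read an angle S1-C6-Cl2 of 161° at the transition state.

What happens to the electrons on the way up? Bond orders are Wiberg bond orders in the IAO basis and charges are IAO charges, at B3LYP-D3(BJ)/ma-def2-SVP (with p functions on hydrogen). We take the three atoms in turn, and the calculation places -0.19 e on Cl2 at the reactant end of the path and -0.65 e on Cl2 at the transition state. Beside these we write -0.03 e on S1 at the reactant end of the path and 0.18 e on S1 at the transition state. The third pair is -0.19 e on C6 at the reactant end of the path and -0.09 e on C6 at the transition state. Counted by molecule, partner A has given up 0.28 e of charge at the transition state, and partner B has taken up 0.28 e of charge at the transition state.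

How far have the two bonds come at the top of the path? The computed structure there has S1-C6 with a bond order of 0.35 at the transition state and C6-Cl2 with a bond order of 0.44. S1-C6 has made 36% of its change in bond order, and C6-Cl2 has made 54% of its change in bond order. On average the two forming and breaking bonds stand at 45% of their change in bond order, and the calculation adds a synchronicity of 0.80 at the transition state. The blind forecast that the transition state would be central holds: this is a central transition state.

That leaves the energies, and we should write down their convention. Barriers are counted from the complex of the two partners; unless something else is named they are given in free energy (harmonic, 1 M), in a conductor-like polarizable continuum model of acetonitrile, at ωB97M-V/def2-TZVP//B3LYP-D3(BJ)/ma-def2-SVP (with p functions on hydrogen); the geometries were optimised in that medium too. For the step as a whole, we have a reaction energy in free energy (harmonic, 1 M) between the minima at the two ends of the path at ωB97M-V/def2-TZVP//B3LYP-D3(BJ)/ma-def2-SVP (with p functions on hydrogen) in a conductor-like polarizable continuum model of acetonitrile that comes to -3.4 kcal/mol. Last on the board stands a barrier of 25.1 kcal/mol in free energy (harmonic, 1 M) above the complex of the two partners at ωB97M-V/def2-TZVP//B3LYP-D3(BJ)/ma-def2-SVP (with p functions on hydrogen) in a conductor-like polarizable continuum model of acetonitrile. The blind forecast of 24.0 kcal/mol for the barrier in free energy (harmonic, 1 M) above the complex of the two partners at ωB97M-V/def2-TZVP//B3LYP-D3(BJ)/ma-def2-SVP (with p functions on hydrogen) in a conductor-like polarizable continuum model of acetonitrile lies 1.1 kcal/mol under the calculated value and counts as a hit.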